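What can be said from the drawing alone, ahead of any energy? The step is drawn as `o1[cH:4][cH:8][cH:3][cH:7]1.O=C[CH:1]=[CH2:9]>>O=C[C@@H:1]1[C@H:7]2O[C@H:4]([CH:8]=[CH:3]2)[CH2:9]1`. In the five-membered ring of `[cH:3]1[cH:8][cH:4]o[cH:7]1`, C4 and C7 are the two carbons bonded to the ring oxygen. In `[CH2:9]=[CH:1]C=O`, C1 carries the formyl group and C9 is a methylene end. The step drawn here, read from left to right, is a Diels-Alder reaction. The new bonds are C4-C9 and C7-C1, and the ring oxygen ends up bridging C4 and C7. C9-C1, C4-C8 and C3-C7 drop to single bonds, and C8-C3 rises to a double bond. The transition state is endo, with the formyl group s-cis to the C9-C1 double bond, and its reacting atoms form a ring of six atoms.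

How high is the barrier to all this, and what exactly does that question ask? A number means nothing until its terms are named. Unless something else is named, an energy here is an electronic energy at ωB97M-V/def2-TZVP on geometries from B3LYP-D3(BJ)/def2-SVP in the gas phase and a barrier is counted from the separated molecules. On those terms the calculation arrives at a barrier of 18.1 kcal/mol in electronic energy above the separated molecules at ωB97M-V/def2-TZVP//B3LYP-D3(BJ)/def2-SVP in the gas phase.

Does that figure survive once the nuclei are allowed their vibrations? Zero-point energy comes first, and the saddle point then stands at a barrier of 19.9 kcal/mol in electronic energy with zero-point energy above the separated molecules at ωB97M-V/def2-TZVP//B3LYP-D3(BJ)/def2-SVP in the gas phase. The enthalpy of activation is the heat taken up at constant pressure in going from the starting molecules to the transition state. Here the calculation has a barrier of 19.0 kcal/mol in enthalpy above the separated molecules at ωB97M-V/def2-TZVP//B3LYP-D3(BJ)/def2-SVP in the gas phase.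

Free energy brings two further choices with it, the low modes and the standard state, and each has to be stated. The harmonic treatment yields a barrier of 32.1 kcal/mol in free energy (harmonic, 1 atm) above the separated molecules at ωB97M-V/def2-TZVP//B3LYP-D3(BJ)/def2-SVP in the gas phase. The barrier, counted from the separated molecules, rises by 14.0 kcal/mol when free energy (harmonic, 1 atm) takes the place of electronic energy at B3LYP-D3(BJ)/def2-SVP in the gas phase. What do the low modes do to that figure? Treating them after Grimme yields a barrier of 32.4 kcal/mol in free energy (low modes after Grimme, 1 atm) above the separated molecules at ωB97M-V/def2-TZVP//B3LYP-D3(BJ)/def2-SVP in the gas phase. And the standard state? The harmonic entry there is a barrier of 30.2 kcal/mol in free energy (harmonic, 1 M) above the separated molecules at ωB97M-V/def2-TZVP//B3LYP-D3(BJ)/def2-SVP in the gas phase. Its partner is a barrier of 30.5 kcal/mol in free energy (low modes after Grimme, 1 M) above the separated molecules at ωB97M-V/def2-TZVP//B3LYP-D3(BJ)/def2-SVP in the gas phase.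

Is the electronic part itself independent of the method? Hold the structures fixed and change the level. Level after level on the same structures (the saddle point and the minima on both sides, from B3LYP-D3(BJ)/def2-SVP), the barrier in electronic energy above the separated molecules in the gas phase reads 12.9 kcal/mol at B3LYP-D3(BJ)/def2-SVP, 12.1 kcal/mol at B3LYP-D3(BJ)/6-31G(d), 15.8 kcal/mol at M06-2X/6-311+G(d,p), 17.5 kcal/mol at M06-2X/def2-TZVP and 18.1 kcal/mol at ωB97M-V/def2-TZVP. How does each level stand against the one that supplied the geometries? In electronic energy in the gas phase, the change from B3LYP-D3(BJ)/def2-SVP to B3LYP-D3(BJ)/6-31G(d)//B3LYP-D3(BJ)/def2-SVP moves the barrier, counted from the separated molecules, by 0.8 kcal/mol: the two values count as about the same. Next, in electronic energy in the gas phase, the change from B3LYP-D3(BJ)/def2-SVP to M06-2X/6-311+G(d,p)//B3LYP-D3(BJ)/def2-SVP raises the barrier, counted from the separated molecules, by 2.9 kcal/mol. Finally, in electronic energy in the gas phase, the change from B3LYP-D3(BJ)/def2-SVP to M06-2X/def2-TZVP//B3LYP-D3(BJ)/def2-SVP raises the barrier, counted from the separated molecules, by 4.6 kcal/mol.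

Where does the step lead? The path has a reaction energy that comes to -3.3 kcal/mol in electronic energy between the minima at the two ends of the path at B3LYP-D3(BJ)/def2-SVP in the gas phase. It also has a reaction energy that comes to -9.5 kcal/mol in electronic energy between the minima at the two ends of the path at ωB97M-V/def2-TZVP//B3LYP-D3(BJ)/def2-SVP in the gas phase.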